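Question: for the addition of `[CH2:3]=[CH:2]/[CH:8]=[CH:1]/C#N` to `CN1C(=O)[CH:4]=[CH:5]C1=O` on the exo path, how high is the barrier, how long are the two new bonds at the transition state, and where along the way does that transition state lie?

The forecaster saw the drawn structures, the list of bonds that change, the method and the medium; it saw no energy, no length and no bond order. What anyone can read off the drawing is this. To name the molecules, partner A is `[CH2:3]=[CH:2]/[CH:8]=[CH:1]/C#N`, which bears C1, C2, C3 and C8, and partner B is `CN1C(=O)[CH:4]=[CH:5]C1=O`, which bears C4 and C5. The cyano group stands on C1, while C3 is a plain methylene end. C4 and C5 are the two alkene carbons of a five-membered imide ring, each next to a carbonyl group. In the product `CN1C(=O)[C@H:5]2[C@H:4]([CH2:3][CH:2]=[CH:8][C@@H:1]2C#N)C1=O` C3-C4 forms and C1-C5 forms, so a new six-membered ring closes. C3-C2 drops to a single bond, C8-C1 drops to a single bond, C4-C5 drops to a single bond, and C2-C8 rises to a double bond.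

The forecaster reasoned that both molecules are poor in electrons, the one through its two carbonyl groups and the other through its cyano group. It reasoned that neither could act as a good donor, so the barrier should stand above that of a plain diene with the same imide. The forecaster expected the exo approach and the cost of bringing two molecules together to add to the climb. On the lengths, the forecaster argued that the cyano group pulls density from C1 and stabilises the partial radical character that would build there. It thought that the unsubstituted end would close in more tightly, so C3-C4 should be the shorter contact and C1-C5 the longer one. The forecaster judged that neither new bond would be close to a full single bond. It concluded that the transition state would be central.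

Now the calculation, geometry first. At the saddle point the reacting atoms form a ring of six atoms, and the optimised structure has C3-C4 measuring 2.18 Å at the transition state. On this contact, the forecast of 2.18 Å for C3-C4 was exactly right, which counts as a hit. At the cyano-bearing end the same structure shows C1-C5 measuring 2.37 Å. The forecast of 2.40 Å for C1-C5 was 0.03 Å too long, which counts as a hit. For scale, the path ends with C3-C4 measuring 1.54 Å at the product end of the path and C1-C5 measuring 1.56 Å.

The height comes next, and it needs a convention: energies are given in free energy (low modes after Grimme, 1 atm) at ωB97M-V/def2-TZVP//B3LYP-D3(BJ)/def2-SVP in the gas phase, unless something else is named, and a barrier is counted from the separated molecules. A split of the electronic energy is available, in which the 18.1 kcal/mol of electronic energy to distort partner A, the 8.6 kcal/mol of electronic energy to distort partner B and the electronic interaction energy of -15.9 kcal/mol between them add up to the barrier of 10.8 kcal/mol in electronic energy above the separated molecules at B3LYP-D3(BJ)/def2-SVP in the gas phase. On the orbital side, the gap from the HOMO of partner A to the LUMO of partner B at B3LYP-D3(BJ)/def2-SVP, 4.3 eV, is smaller than the gap from the HOMO of partner B to the LUMO of partner A at B3LYP-D3(BJ)/def2-SVP, 5.2 eV. The quantity that the question asks for is a barrier of 33.2 kcal/mol in free energy (low modes after Grimme, 1 atm) above the separated molecules at ωB97M-V/def2-TZVP//B3LYP-D3(BJ)/def2-SVP in the gas phase. Against that figure, the blind forecast of 31.0 kcal/mol for the barrier in free energy (low modes after Grimme, 1 atm) above the separated molecules at ωB97M-V/def2-TZVP//B3LYP-D3(BJ)/def2-SVP in the gas phase was 2.2 kcal/mol too low. The product side is reached with a reaction energy of -25.0 kcal/mol in free energy (low modes after Grimme, 1 atm) between the separate, relaxed molecules of the two sides at ωB97M-V/def2-TZVP//B3LYP-D3(BJ)/def2-SVP in the gas phase.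

What remains is the place of the transition state along the way. Here charges are IAO charges and bond orders are Wiberg bond orders in the IAO basis, at B3LYP-D3(BJ)/def2-SVP. The computed structure carries a C3-C4 bond order of 0.37 at the transition state and a C1-C5 bond order of 0.28. In the calculation along the path the bonds change in one stage, and the two forming bonds have made 34% of their change in bond order on average at the transition state. As to the position, the blind forecast that the transition state would be central does not hold: the transition state is early.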